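The problem as it is set: take the step `N[N:5]1[C@@:2](N)([CH:4]=O)[CH2:9]1>>N/[N:5]=[C:2](/N)[CH2:9][CH:4]=O`, in which the three-membered ring of `N[N:5]1[CH2:9][C@:2]1(N)[CH:4]=O` is lost and the single product `N/[N:5]=[C:2](/N)[CH2:9][CH:4]=O` results. How high is the barrier, and what are the distances C2-C4, C9-N5 and C9-C4 at the transition state? On the convention for the answer: barriers are counted from the reactant as the data set optimised it on its own; unless something else is named they are given in electronic energy, in the gas phase, at B3LYP-D3/TZVP. The energies are the RGD1 data set's own, at B3LYP-D3/TZVP; the set assigned the saddle point to this reaction with a trained classifier and reports no path followed from it at a DFT level; bond orders and charges are ours, at B3LYP-D3(BJ)/def2-SVP on the data set's geometries. The data set lists this step in the opposite direction: the side told here as the reactant is the one that it lists as the product, and the barrier told here is counted from the data set's own energies of the saddle point and of that side.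

What has to be known before any number is asked for? Only what the drawn structures show. In the reactant N5, C2 and C9 make a ring of three atoms. N5 bears an amino group outside the ring. C2 bears a second amino group and the formyl carbon C4. In the product the ring is gone. C9-N5 breaks, C2-C4 breaks, C9-C4 forms, and C2-N5 rises to a double bond. The formyl group thus stands on C2 in one picture and on C9 in the other, and the four reacting atoms N5, C2, C4 and C9 form a ring of four atoms at the saddle point.

What would one say of the barrier without a computer? The forecaster reasoned that opening the small ring and placing two nitrogen atoms beside the new double bond should make the step strongly exothermic. It reasoned that this, with the two amino groups, should pull the barrier down. The forecaster thought that three bonds changing at once in a tight arrangement would keep the transition state costly.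

How high is the climb? The calculation gives a barrier of 53.7 kcal/mol in electronic energy at B3LYP-D3/TZVP in the gas phase (above the reactant as the data set optimised it on its own). On that height: the blind forecast of 37.0 kcal/mol for the barrier in electronic energy at B3LYP-D3/TZVP in the gas phase (above the reactant as the data set optimised it on its own) lies 16.7 kcal/mol under the calculated value. What separates the two sides in energy? The calculation gives a -30.9 kcal/mol reaction energy in electronic energy at B3LYP-D3/TZVP in the gas phase (between the molecules of the two sides, each as the data set optimised it on its own). For the way back it gives a reverse barrier in electronic energy at B3LYP-D3/TZVP in the gas phase (above the product as the data set optimised it on its own) that comes to 84.6 kcal/mol.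

Next question: what does the saddle point look like? The forecaster expected the ring bond to be stretched beyond a normal single bond but not severed. It pictured C4 as a bridge that would stand about equally distant from C2 and C9, so the new bond should be long there.

The saddle point shows lengths of 1.60 Å for C2-C4 and 2.09 Å for C9-N5 and 1.57 Å for C9-C4 at the transition state. On the ring bond: the forecast of 2.10 Å for C9-N5 is 0.01 Å longer than the calculated value and counts as a hit. On the new bond of the formyl carbon: the forecast of 2.05 Å for C9-C4 is 0.48 Å longer than the calculated value.

Distances alone say nothing certain on how much bonding is left, and a sceptic wants a second yardstick. A word on that yardstick: by bond order is meant the Wiberg bond order in the IAO basis, by charge the IAO charge, at B3LYP-D3(BJ)/def2-SVP on the data set's geometries. How far has each bond changed at the saddle point? For the two breaking bonds, C2-C4 stands at 20% of its change in bond order at the transition state, and C9-N5 stands at 59% of its change in bond order. For the forming bond, C9-C4 stands at 84% of its change in bond order. Which of the breaking bonds keeps the greater bond order? There, the bond order of C2-C4 at the transition state, 0.77, is larger than that of C9-N5, 0.42. And the bond that is drawn double in the product? The calculation gives a C2-N5 bond order of 1.21 at the transition state. Where does the saddle point stand between the two sides? As a mean, on average the three forming and breaking bonds stand at 55% of their change in bond order, and the transition state is central.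

The answer: a barrier of 53.7 kcal/mol in electronic energy at B3LYP-D3/TZVP in the gas phase (above the reactant as the data set optimised it on its own); C2-C4 at 1.60 Å and C9-N5 at 2.09 Å and C9-C4 at 1.57 Å at the transition state.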